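Look at what sits on the four ring carbons of `CO[C@H:8]1[C:5](=O)[CH:7]=[C:4]1C[Si](C)(C)C`, and go round the ring atom by atom. C8 carries a methoxy group, bound through its oxygen, and one hydrogen, and as drawn it is a stereocentre. Its neighbour C5 is the carbonyl carbon, with nothing on it beyond the oxygen and its two ring bonds. Next comes C7, which carries one hydrogen and is joined to C4 by the ring's double bond. And C4? It carries a trimethylsilylmethyl group: a methylene joined to C4, silicon on the methylene, and three methyl groups on the silicon. C4 closes the ring by its bond to C8.

Now set the two ends side by side: `CO[C@H:8]1[C:5](=O)[CH:7]=[C:4]1C[Si](C)(C)C>>CO/[CH:8]=[C:4](\C[Si](C)(C)C)[CH:7]=[C:5]=O`.

The step drawn here, read from left to right, is an electrocyclic ring opening of a cyclobutenone to a vinylketene.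

Which bond goes? Compare the connections atom by atom. In the reactant C5 is bonded to C8. In the product the four carbons form an open chain that runs C8, C4, C7, C5, with C8 and C5 at its two ends. C5-C8 breaks. That is the one bond lost in this step, and no new connection between atoms forms: each pair of atoms bonded in the product is already bonded in the reactant.

What happens to the rest of the ring? Three bonds change their order. C5-C7 rises to a double bond, and C5 ends up with two double bonds, one to C7 and one to its oxygen. C4-C8 rises to a double bond as well. C7-C4 drops to a single bond.

And the groups? None of them moves. The methoxy group stays on C8, which keeps its hydrogen but now has three neighbours and is a stereocentre no longer. The trimethylsilylmethyl group stays on C4, and the hydrogen stays on C7. Read the breaking bond once more with that in view: at one end stands the carbonyl carbon, at the other the carbon that bears the methoxy group, and the trimethylsilylmethyl group sits on C4, right next to that second end.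

Counted from the minimum at the reactant end of the path, the energies are electronic, at B3LYP-D3(BJ)/def2-SVP in the gas phase; how far a bond has come is measured by the share made of its change in Wiberg bond order from end to end of the path. The barrier comes to 22.8 kcal/mol, the reaction energy to +1.0 kcal/mol. The saddle point has C5-C8 at 2.09 Å (bond order 0.41).

The breaking bond has come 56% of its way at the saddle point; the 632 steps of its class computed alike show a median of 59%, eight of ten between 56% and 63%: this step lies at the lower edge of that span, within a point of its end. Cut in two at their median reaction energy, -1.5 kcal/mol, these steps part so: the half with the lower reaction energies has its saddle points at a median of 58%, the other half at 60%: in this class the bonds have come less far at the saddle points of the steps with the lower reaction energies; this step is of the half with the higher reaction energies. Beside two other classes computed alike, from the most downhill on, each with its median reaction energy and the median of how far the bonds have come at its saddle points: 166 steps of the kind an intramolecular Diels-Alder reaction: -36.3 kcal/mol, 35%; 43 steps of the kind a retro-Diels-Alder loss of an alkene from a bicyclooctadiene to an arene: -10.3 kcal/mol, 50%; this step's own class, 632 steps: -1.5 kcal/mol, 59%. On a next step of this step's class allow for 4 points to either side of the class's median: eight of ten or more of its steps lie within that; less far the lower that next step's reaction energy.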